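Both reactions join the same partner, `[CH2-][N+]#CC`, to an alkene that carries two groups on one carbon. In the (methoxycarbonyl)methyl member, `C[C:6]#[N+:5][CH2-:4].COC(=O)C[C:1](C)=[CH2:2]>>COC(=O)C[C@@:1]1(C)[CH2:4][N:5]=[C:6](C)[CH2:2]1`, the alkene carbon C1 bears a methyl group and a methylene that links it to the ester group, and the terminal carbon C2 bears hydrogens alone. In the phenoxy member, `C[C:6]#[N+:5][CH2-:4].C[C:1](Oc1ccccc1)=[CH2:2]>>C[C:6]1=[N:5][CH2:4][C@:1](C)(Oc2ccccc2)[CH2:2]1`, C1 bears the same methyl group and the oxygen of a phenoxy group, and C2 again bears hydrogens alone. The group that varies therefore sits directly on an atom that gains a bond. As drawn, C4-C1 forms at that atom, C6-C2 forms at the other alkene carbon, C2-C1 drops to a single bond, and N5-C6 drops from a triple to a double bond. Each product is a five-membered ring holding one nitrogen.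

The forecaster reasoned that this dipole would behave as a strong nucleophile. It reasoned that an electron-poor alkene would bring the barrier down and that an electron-rich one would push it up. The forecaster expected the saturated carbon to insulate the ester group, leaving only a mildly withdrawing substituent. It expected the oxygen lone pair of the phenoxy group to donate into the double bond, and the phenyl ring should compete for that lone pair. The forecaster concluded that the ester-bearing alkene would react with the lower barrier. It expected the tempered donation to keep the gap to the phenoxy member moderate.

Unless something else is named, an energy here is an electronic energy at ωB97M-V/def2-TZVP on geometries from B3LYP-D3(BJ)/def2-SVP in the gas phase and a barrier is counted from the separated molecules. The blind forecast that the (methoxycarbonyl)methyl member would have the lower barrier holds: the barrier in electronic energy above the separated molecules at ωB97M-V/def2-TZVP//B3LYP-D3(BJ)/def2-SVP in the gas phase for the phenoxy member, 11.0 kcal/mol, is higher than that for the (methoxycarbonyl)methyl member, 8.2 kcal/mol. On the size of the gap, the blind forecast of 2.5 kcal/mol for the gap by which the (methoxycarbonyl)methyl member would lie below the other, both barriers taken in electronic energy above the separated molecules at ωB97M-V/def2-TZVP//B3LYP-D3(BJ)/def2-SVP in the gas phase, came out 0.3 kcal/mol too small, which counts as a hit. In the calculation, the barrier in electronic energy above the separated molecules at ωB97M-V/def2-TZVP//B3LYP-D3(BJ)/def2-SVP in the gas phase of the phenoxy member lies 2.8 kcal/mol above that of the (methoxycarbonyl)methyl member.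

The transition states come next, and the charges are IAO charges and the bond orders are of Wiberg's kind, in the IAO basis, at B3LYP-D3(BJ)/def2-SVP. The two new bonds are the place to begin. C6-C2 and C4-C1 are about equally far along at the transition state of the (methoxycarbonyl)methyl member, and at the transition state of the phenoxy member, C6-C2 and C4-C1 are about equally far along. The transition state is early in both members. The two members are about the same in the share of its change in bond order that C6-C2 has made, the share of its change in bond order that C4-C1 has made, the charge on C6 and the charge on C4, all at the transition state.

The charges on the two alkene carbons remain to be compared. At C1, the atom that carries the varied group, the charge on C1 at the transition state of the phenoxy member, 0.16 e, is more positive than that at the transition state of the (methoxycarbonyl)methyl member, 0.00 e. At its neighbour, the charge on C2 at the transition state of the (methoxycarbonyl)methyl member, -0.31 e, is more positive than that at the transition state of the phenoxy member, -0.34 e.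

The step ends in the ring, and the reaction energy in electronic energy between the separate, relaxed molecules of the two sides at ωB97M-V/def2-TZVP//B3LYP-D3(BJ)/def2-SVP in the gas phase for the (methoxycarbonyl)methyl member, -79.8 kcal/mol, is lower than that for the phenoxy member, -74.4 kcal/mol. A second pair of barriers closes the comparison: the barrier in electronic energy above the separated molecules at B3LYP-D3(BJ)/def2-SVP in the gas phase for the (methoxycarbonyl)methyl member, 5.1 kcal/mol, is lower than that for the phenoxy member, 7.3 kcal/mol.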